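How far has each of the two hydrogens travelled when this step reaches its saddle point? Let us put the reaction on the board: `C[C:2]1=[CH:9][CH:3]=[C:13](C(F)(F)F)[CH2:6][CH2:1]1.N#C/[CH:12]=[CH:8]/C#N>>C[c:2]1[cH:9][cH:3][c:13](C(F)(F)F)[cH:6][cH:1]1.N#C[CH2:12][CH2:8]C#N`. As drawn, from left to right, this step is a transfer of two hydrogens from a dihydroarene to an alkene, drawn as one step. Partner A is `C[C:2]1=[CH:9][CH:3]=[C:13](C(F)(F)F)[CH2:6][CH2:1]1`, which bears C1, C2, C3, H1, H6, C6, C9 and C13, and partner B is `N#C/[CH:12]=[CH:8]/C#N`, which bears C8 and C12.

Now we read the drawing. Partner A is a six-membered ring in which the neighbouring carbons C6 and C1 carry the hydrogens we care about, H6 on C6 and H1 on C1. C13, next to C6, bears the trifluoromethyl group, and C2, next to C1, bears the methyl group. In partner B, C12 and C8 are joined by the double bond, and each bears a cyano group. Two bonds form, H6-C12 and H1-C8. Two bonds break, H6-C6 and C1-H1. C12-C8 drops to a single bond. The two ends of the ring carry different groups, and that leaves us with open questions. Do the two ends of the transfer look alike at the saddle point? Do the two ring bonds move as a pair? Which partner gives up electrons, and what does each partner pay to get into shape?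

We begin in the ring, with H6-C6 at 1.10 Å at the reactant end of the path and C1-H1 at 1.11 Å. Moving to the saddle point, the optimised structure has 1.43 Å for H6-C12 and 1.51 Å for H1-C8 and 1.32 Å for H6-C6 and 1.27 Å for C1-H1 at the transition state. For a measure of progress we need one convention: by bond order is meant the Wiberg bond order in the IAO basis, by charge the IAO charge, at B3LYP-D3(BJ)/def2-SVP. On the forming side, H6-C12 has covered 44% of the way to its product bond order at the transition state, and H1-C8 has covered 36% of the way to its product bond order. On the breaking side, H6-C6 has covered 46% of the way to its product bond order, and C1-H1 has covered 38% of the way to its product bond order. What about the pair in the ring? Along the path H6-C6 and C1-H1 change together. Over the whole set, the four forming and breaking bonds have made 41% of their change in bond order on average at the transition state, and this is a central transition state. As for its course, the path has a single stage.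

Which way does the charge go? Among the frontier orbitals, the gap from the HOMO of partner A to the LUMO of partner B at B3LYP-D3(BJ)/def2-SVP, 3.0 eV, is smaller than the gap from the HOMO of partner B to the LUMO of partner A at B3LYP-D3(BJ)/def2-SVP, 7.2 eV. In the calculation, partner A has given up 0.28 e of charge at the transition state, and partner B has taken up 0.28 e of charge at the transition state.

Now the height of the climb. Energies are given in electronic energy at PBE0-D3(BJ)/def2-SVP//B3LYP-D3(BJ)/def2-SVP in the gas phase and a barrier is counted from the separated molecules, unless something else is named. The calculation gives a 16.2 kcal/mol barrier above the separated molecules, in electronic energy at PBE0-D3(BJ)/def2-SVP//B3LYP-D3(BJ)/def2-SVP in the gas phase. What does it cost to bend each partner into shape? Here the 34.4 kcal/mol of electronic energy to distort partner A, the 12.5 kcal/mol of electronic energy to distort partner B and the electronic interaction energy of -27.5 kcal/mol between them add up to the barrier of 19.4 kcal/mol in electronic energy above the separated molecules at B3LYP-D3(BJ)/def2-SVP in the gas phase. And where does the step end? The calculation closes it with a reaction energy that comes to -35.0 kcal/mol between the separate, relaxed molecules of the two sides, in electronic energy at PBE0-D3(BJ)/def2-SVP//B3LYP-D3(BJ)/def2-SVP in the gas phase. This step's barrier is better taken from ωB97M-V/def2-TZVP, which on the same geometries gives 30.3 kcal/mol.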